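A: Which bonds have to be made and broken in `O=[c:2]1[o:5][n:9][c:7](-[c:8]2ccc(C(F)(F)F)o2)[o:6]1>>O=[C:2]=[O:5].FC(F)(F)c1cc[c:8]([N:9]=[C:7]=[O:6])o1`, and what margin do I keep on a further step like it?

B: As drawn, from left to right, this step is a loss of carbon dioxide from a dioxazolone to an isocyanate (the Lossen type). C8-N9 forms, and C8-C7, N9-O5 and C2-O6 break. The left side is one molecule, built on a five-membered ring that holds two oxygens, one nitrogen and two carbons. C2 is the carbonyl carbon of that ring, with its unlabelled oxygen outside the ring, and it is bonded to O5 and O6. O5 is bonded to N9, N9 to C7, and C7 to O6, which closes the ring at C2. N9 carries no substituent and no hydrogen. C7 carries the one substituent of the ring, attached through C8. That substituent is a furan: C8 is a furan carbon bonded to the furan oxygen, and the other carbon beside that oxygen bears the trifluoromethyl group.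

The right side holds two separate molecules. One is carbon dioxide, made of C2, O5 and the unlabelled carbonyl oxygen, and O5-C2 rises to a double bond. The other is the isocyanate, an open chain of N9, C7 and O6 on the furan. C8 passes from C7 to N9, and C8 therefore carries nitrogen where the left side has carbon. C7 stands between N9 and O6 with no substituent of its own, and C7-O6 rises to a double bond.

The two levels differ in how the energy is computed, not in the structures: the geometries are those of B3LYP-D3(BJ)/def2-SVP; a reaction energy is the difference between the separate, relaxed molecules of the two sides; the energies are electronic, in the gas phase. This step's reaction energy is -45.2 kcal/mol at B3LYP-D3(BJ)/def2-SVP and -48.7 kcal/mol at B3LYP-D3(BJ)/def2-TZVP, a shift of -3.5 kcal/mol. Over 256 counted steps of this class, the median shift is -3.9 kcal/mol and eight of ten fall between -4.5 kcal/mol and -3.5 kcal/mol; among those counted, this step lies at the upper end of that span. For a further step in this class, the reaction energy at B3LYP-D3(BJ)/def2-TZVP is estimated as the one at B3LYP-D3(BJ)/def2-SVP less 3.9 kcal/mol; 0.6 kcal/mol is the margin (how far that span reaches from its median); it is the shift's spread that the margin measures: how near either level comes to the true value is another matter. On this step: -45.2 kcal/mol less 3.9 kcal/mol gives -49.1 kcal/mol; the calculation at B3LYP-D3(BJ)/def2-TZVP has -48.7 kcal/mol, 0.4 kcal/mol away, inside the margin.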